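A: Bonds first, in this step: `CCc1sc(-c2cc[nH]n2)c2c1[C:6](=[O:1])CC(C)(C)C2.[RuH:4]<-1<-2<-3<-4<-5<-6([N](CC[NH2:5]6)S(=O)(c6ccc(C)cc6)=O)<-[c]6([cH]1[c]5([cH]4[c]3([cH]26)C)C)C>>CCc1sc(-c2cc[nH]n2)c2c1[C@@H:6]([OH:1])CC(C)(C)C2.[Ru:4]<-1<-2<-3<-4<-56(<-[cH]7[c]5([cH]1[c]2(C)[cH]4[c]37C)C)[NH:5]CC[N]6S(=O)(=O)c1ccc(C)cc1`. In the drawing C6-H4 and O1-H5 form while Ru4-H4 and N5-H5 break.

B: What happens here is the reduction of a carbonyl group by a ruthenium hydride and the amine bound beside it. The carbonyl carbon C6 belongs to a cyclohexanone ring fused to a thiophene, and that ring also holds a carbon with a pair of methyl groups. The thiophene carries an ethyl group on the carbon beside the fusion, and a pyrazole with a free nitrogen-hydrogen unit on its other flank.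

A: The origin of both geometries and energies is OrbMol v2, which is a neural network potential. What sits on the metal?

B: The ligands of Ru4 at the start include mesitylene and a tosylated ethylenediamine. The diamine holds Ru4 through its tosyl-bearing nitrogen and through the amine nitrogen N5, and this closes a five-membered chelate ring. H4 sits on Ru4 as the hydride, and H5 sits on N5.

A: And what does the drawn end look like?

B: C6 now carries an alcohol group, O1-H5, along with the former H4, and that carbon is a stereocentre. Ru4 keeps its aromatic ring ligand and its diamine, and N5 stays bonded to the metal with its remaining hydrogen.

A: The drawing leaves some questions open. Which arrangement of ketone and metal was followed?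

B: The aromatic ring on C6 faces the ring ligand of Ru4, and the opposite arrangement was not computed.

A: Do the partners part at the two ends?

B: At the start and at the end the two molecules lie together as a single complex. No bond lengths are given for the start and the end, as too few were checked.

A: What does the moving pair look like midway?

B: C6-H4 measures 1.22 Å at the saddle point, and Ru4-H4 is 1.89 Å at the saddle. O1-H5 is 1.30 Å in the transition state, and N5-H5 is 1.20 Å at the saddle point. At the saddle point O1-C6 stands at 1.33 Å, and at the transition state Ru4-N5 is 2.09 Å. At the transition state the angle Ru4-H4-C6 comes to 154°, and the angle N5-H5-O1 measures 168° in the transition structure. At the transition state the hydride lies nearer to carbon than to the metal but still bridges both, and the proton is on the move.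

A: Is the path a single stage?

B: A stop on the way, at an ion pair in which only the hydride has moved, is not ruled out by this method, and it would mean a second saddle point.

A: And the energies?

B: OrbMol v2 was fitted to ωB97M-V/def2-TZVPD, and a small network taught at that level on like steps corrected its electronic energies. Electronic energies contain no zero-point energy, while a hydrogen moves in this step. The zero is the starting form, in gas-phase electronic energy. The step passes through a saddle point 19.3 kcal/mol above the start. Only one starting conformer and arrangement of the partners was followed. The end lies 8.4 kcal/mol above the start.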